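In the reaction as drawn, `CC(C)C[C:8]#[CH:7].C[B:6](Cl)[Cl:1]>>CC(C)C/[C:8](=[CH:7]/[Cl:1])[B:6](C)Cl`, the alkyne carbon C7 carries one hydrogen and stands at the end of the chain, while C8 carries an isobutyl group, whose methylene is the atom next to the triple bond. The other molecule has boron atom B6 bonded to one methyl group and two chlorine atoms, of which Cl1 is the labelled one; B6 has three bonds, and both molecules are neutral. As drawn, from left to right, this step is a haloboration of an alkyne, boron and the halogen adding to one side over four centres. The atoms that meet are B6 with C8, the carbon that bears the isobutyl group, and Cl1 with C7, the carbon that bears the hydrogen. C8-B6 forms, C7-Cl1 forms, and B6-Cl1 breaks. The triple bond C8-C7 drops to a double bond. In the product `CC(C)C/[C:8](=[CH:7]/[Cl:1])[B:6](C)Cl`, C8 now bears B6, C7 now bears Cl1, and B6 and Cl1 stand cis across that double bond. Electronic energies in the gas phase, barriers from the separated molecules; both levels on geometries from B3LYP-D3(BJ)/def2-SVP. From M06-2X/def2-TZVP to ωB97M-V/def2-TZVP this step's barrier goes from 20.9 kcal/mol to 18.6 kcal/mol: by -2.3 kcal/mol. In its class, 53 steps computed alike, the same change comes to -2.4 kcal/mol in the median and to between -3.1 kcal/mol and -1.9 kcal/mol in eight of ten: this step lies inside that span. The barrier at ωB97M-V/def2-TZVP of a next step computed alike is estimated by its barrier at M06-2X/def2-TZVP with the class's median added, give or take 0.7 kcal/mol: it held in eight of ten or more of these steps. Taken as it is, this step's barrier at M06-2X/def2-TZVP misses the one at ωB97M-V/def2-TZVP by 2.3 kcal/mol; with the median added the sum reads 18.5 kcal/mol and misses by 0.1 kcal/mol: within the allowance. The 53 steps counted include this step.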